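I begin with the bonds that change, and I read them off `O=[S:7]1(=O)[CH2:5][C:9](Cl)=[C:2](C(F)F)[CH2:1]1>>O=[S:7]=O.FC(F)[C:2]([C:9](Cl)=[CH2:5])=[CH2:1]`. Two bonds have to break: C5-S7 and C1-S7. No bond forms between atoms that were apart. C5-C9 rises to a double bond. C2-C1 rises to a double bond. C9-C2 drops to a single bond. I commit to that list and look at the atoms around it.

The ring as drawn has five members: S7, C5, C9, C2 and C1. S7 carries its two oxygens and leaves with them as `O=[S:7]=O`. C9 bears the chlorine. C2 bears the difluoromethyl group. C5 and C1 are the two methylene carbons bound to S7, and they end as the methylene ends of `C=C(Cl)C(=C)C(F)F`. The four carbons stay linked as a chain. One molecule becomes two.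

The step drawn here, read from left to right, is a cheletropic loss of sulfur dioxide from a 3-sulfolene to a diene.

The structures take me this far. Energies I cannot read off them, and three questions stay open. How high is the barrier? What is the energy between the two sides? How far does each number differ from one level to the next?

The saddle point and the minima on both sides were optimised at B3LYP-D3(BJ)/def2-SVP. Each other level here is a single point on those geometries. I hold those structures fixed from now on.

Barriers are counted from the reactant at its lowest located minimum; unless something else is named they are given in electronic energy, in the gas phase, at B3LYP-D3(BJ)/def2-SVP.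

I start with the level of the geometry itself. For this step the calculation finds a barrier in electronic energy above the reactant at its lowest located minimum at B3LYP-D3(BJ)/def2-SVP in the gas phase that comes to 21.4 kcal/mol. For the two ends of the step I note a reaction energy of 7.1 kcal/mol in electronic energy between the separate, relaxed molecules of the two sides at B3LYP-D3(BJ)/def2-SVP in the gas phase.

Two names remain. This step now carries a barrier in electronic energy above the reactant at its lowest located minimum at M06-2X/6-31G(d)//B3LYP-D3(BJ)/def2-SVP in the gas phase that comes to 30.8 kcal/mol. Its two ends are separated by a reaction energy of 13.6 kcal/mol in electronic energy between the separate, relaxed molecules of the two sides at M06-2X/6-31G(d)//B3LYP-D3(BJ)/def2-SVP in the gas phase. I write down the shift at once. Set against B3LYP-D3(BJ)/def2-SVP, M06-2X/6-31G(d)//B3LYP-D3(BJ)/def2-SVP raises the barrier, counted from the reactant at its lowest located minimum, by 9.4 kcal/mol, both in electronic energy in the gas phase.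

I turn to the remaining name. Here the step carries a barrier in electronic energy above the reactant at its lowest located minimum at PBE0-D3(BJ)/def2-SVP//B3LYP-D3(BJ)/def2-SVP in the gas phase that comes to 28.9 kcal/mol. Its two ends are separated by a reaction energy of 18.7 kcal/mol in electronic energy between the separate, relaxed molecules of the two sides at PBE0-D3(BJ)/def2-SVP//B3LYP-D3(BJ)/def2-SVP in the gas phase. One shift is left to write down. Set against B3LYP-D3(BJ)/def2-SVP, PBE0-D3(BJ)/def2-SVP//B3LYP-D3(BJ)/def2-SVP raises the barrier, counted from the reactant at its lowest located minimum, by 7.5 kcal/mol, both in electronic energy in the gas phase.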